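`O=c1o[cH:8][c:7](C(F)(F)F)[cH:1][cH:9]1.c1coc([C:6]#[CH:5])n1`

C9-C5 and C8-C6 are the bonds to be made in `O=c1o[cH:8][c:7](C(F)(F)F)[cH:1][cH:9]1.c1coc([C:6]#[CH:5])n1>>O=C1O[C@@H:8]2[C:7](C(F)(F)F)=[CH:1][C@H:9]1[CH:5]=[C:6]2c1ncco1`.

The step drawn here, read from left to right, is a Diels-Alder reaction of a 2-pyrone with an alkyne.

Which atoms of the pyrone take part? Its ring runs from the carbonyl carbon through the ring oxygen to C8, then on through C7, C1 and C9, and C9 is bonded back to the carbonyl carbon. Drawn with localised bonds, the ring has the double bonds C7-C8 and C9-C1, joined by the single bond C1-C7. C8 and C9 are the two ends of this diene.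

What sits on the diene? C7 carries the trifluoromethyl group, and C8, C1 and C9 each carry a hydrogen. C8 is the neighbour of the ring oxygen, and C9 is the neighbour of the carbonyl carbon.

What does the alkyne bring? Its triple bond C5-C6 stands at the end of the molecule: C5 bears a hydrogen, and C6 bears an oxazole ring, attached through the ring carbon that lies between oxygen and nitrogen.

Which end goes where? C5, the hydrogen end, bonds to C9. C6, the oxazole end, bonds to C8, which now stands next to the carbon with the trifluoromethyl group.

What happens to the other bonds? C5-C6 drops to a double bond. C7-C8 drops to a single bond, and so does C9-C1. C1-C7 rises to a double bond.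

What is new in the product? A six-membered carbon ring of C8, C7, C1, C9, C5 and C6, spanned between C8 and C9 by a bridge of the ring oxygen and the carbonyl carbon. C8 and C9 each now have four single bonds.

B3LYP-D3(BJ)/def2-SVP, gas phase, for energies, geometries and harmonic frequencies alike; in this class two molecules meet at the saddle point, and both barriers count from the separated molecules.

Vibrations keep half a quantum each even at absolute zero: the zero-point energy; its change on the way to the saddle point goes into the barrier.

In electronic energy 13.9 kcal/mol, with zero-point energy 14.7 kcal/mol: this reaction's correction comes to +0.8 kcal/mol.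

157 reactions counted for the class: a median correction of +0.7 kcal/mol, four in five between +0.5 kcal/mol and +1.0 kcal/mol.

For a further reaction of the class: its electronic barrier plus 0.7 kcal/mol, margin 0.3 kcal/mol: enough in at least four of five counted reactions.

Here: 13.9 kcal/mol plus 0.7 kcal/mol makes 14.6 kcal/mol, against 14.7 kcal/mol computed: 0.1 kcal/mol apart, inside the margin.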